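Let us start with what the forecaster has on the board and what it lacks. It sees the reactant `[H]/[N:3]=[C:4](\C)[CH:9](C)/[C:7](C)=[N:2]\[H]`, the two products `C[C:7]#[N:2]` and `C/[C:4]([NH2:3])=[CH:9]/C`, and the list of bonds that change. It sees no energy, no length and no optimised geometry.

We can read the connectivity ourselves. N2 carries H2 and is doubly bonded to C7. C7 hangs on the central carbon C9, which also bears a methyl group and is joined to C4, and C4 is doubly bonded to N3. In going to the products, N3-H2 forms, H2-N2 breaks and C9-C7 breaks. In the drawings C7-N2 rises to a triple bond, C4-C9 rises to a double bond and C4-N3 drops to a single bond. The reacting atoms C9, C7, N2, H2, N3 and C4 form a ring of six atoms at the transition state.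

Now the reasoning from the structures alone. The forecaster pictured everything moving in one cyclic sweep, with no intermediate. The forecaster reasoned that the hydrogen shift trades one nitrogen-hydrogen bond for another and should cost next to nothing by itself. The price, it thought, would come from parting the carbon-carbon single bond while the triple bond is still unfinished. The forecaster judged that fragmentations of this type stay demanding even with nitrogen atoms in the ring, and it expected a barrier of that kind. For the geometry, it expected the carbon-carbon bond to be stretched beyond a single bond while the fragments would still be close. The hydrogen should sit roughly midway between the two nitrogens. The forecaster concluded that the transition state would be central.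

We turn to the optimised saddle point, beginning with the hydrogen. On the side of its new partner we find N3-H2 measuring 1.16 Å at the transition state, against N3-H2 measuring 1.02 Å at the product end of the path. For this distance, the blind forecast of 1.32 Å for N3-H2 at the transition state is 0.16 Å longer than the calculated value. Looking at both sides of the hydrogen, H2-N2 at the transition state, 1.47 Å, is longer than N3-H2, 1.16 Å. The hydrogen thus lies further towards N3 than the roughly midway position the forecaster expected.

Next the carbon skeleton. The calculation has C9-C7 measuring 1.55 Å at the reactant end of the path and C9-C7 measuring 1.92 Å at the transition state. The forecast of 2.10 Å for C9-C7 is 0.18 Å longer than the calculated value.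

Lengths are one yardstick, bond orders another. A word on definitions: by bond order is meant the Wiberg bond order in the IAO basis, by charge the IAO charge, at B3LYP-D3(BJ)/def2-SVP. Going bond by bond, N3-H2 has covered 65% of the way to its product bond order at the transition state, and H2-N2 has covered 66% of the way to its product bond order. For the carbon-carbon bond, C9-C7 has covered 45% of the way to its product bond order. Over the set, on average the three forming and breaking bonds stand at 59% of their change in bond order. On where the saddle point lies along the path, the blind forecast that the transition state would be central holds: the transition state is central.

That leaves the height of the climb. Our convention: the level is ωB97M-V/def2-TZVP//B3LYP-D3(BJ)/def2-SVP in the gas phase and the energies are given in electronic energy, unless something else is named; a barrier is counted from the minimum at the reactant end of the path. Across the three functionals, the barrier in electronic energy above the minimum at the reactant end of the path in the gas phase, always with the saddle point and the minima on both sides as optimised at B3LYP-D3(BJ)/def2-SVP, comes to 30.8 kcal/mol at B3LYP-D3(BJ)/def2-SVP, 34.3 kcal/mol at M06-2X/def2-TZVP and 36.4 kcal/mol at ωB97M-V/def2-TZVP. And on the barrier itself, the blind forecast of 39.0 kcal/mol for the barrier in electronic energy above the minimum at the reactant end of the path at ωB97M-V/def2-TZVP//B3LYP-D3(BJ)/def2-SVP in the gas phase lies 2.6 kcal/mol over the calculated value.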